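`O=C(c1ccc([N+](=O)[O-])cc1)[C@H]1C[C@H:7]2[CH:1]=[N:2][C@@H:8]1[N:5]=[N:6]2`

Two bonds have to break in this step, C7-N6 and N5-C8, and the step is drawn as `O=C(c1ccc([N+](=O)[O-])cc1)[C@H]1C[C@H:7]2[CH:1]=[N:2][C@@H:8]1[N:5]=[N:6]2>>O=C(c1ccc([N+](=O)[O-])cc1)[C@H]1C[CH:7]=[CH:1][N:2]=[CH:8]1.[N:6]#[N:5]`. As drawn, from left to right, this step is a retro-Diels-Alder loss of dinitrogen from the bicyclic adduct of an azine and an alkene.

Start with the reactant, `O=C(c1ccc([N+](=O)[O-])cc1)[C@H]1C[C@H:7]2[CH:1]=[N:2][C@@H:8]1[N:5]=[N:6]2`. C7 and C8 are the two bridgeheads of a bicycle, and three bridges of two atoms each run between them. One bridge is N6 and N5, joined by a double bond, with N6 on C7 and N5 on C8. The second is C1 and N2, also joined by a double bond, with C1 on C7 and N2 on C8. The third is a pair of carbons without labels: a methylene next to C7, and next to C8 the carbon that carries the para-nitrobenzoyl group.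

Cut C7-N6 and N5-C8 and the N6-N5 bridge leaves as a molecule of dinitrogen, `[N:6]#[N:5]`. The other two bridges stay behind as one six-membered ring, `O=C(c1ccc([N+](=O)[O-])cc1)[C@H]1C[CH:7]=[CH:1][N:2]=[CH:8]1`, which holds C7, C1, N2, C8 and the two unlabelled carbons. The drawing moves the double bonds in that ring: C7-C1 rises to a double bond, C8-N2 rises to a double bond, and N2-C1 drops to a single bond. N6-N5 is drawn double in the reactant and triple in dinitrogen. Each of C7, C8 and C1 carries one hydrogen on both sides of the arrow, and the para-nitrobenzoyl group stays on its carbon.

Now the calculation takes over from the drawing. Bond orders are Wiberg bond orders in the IAO basis. Unless something else is named, an energy here is an electronic energy at B3LYP-D3(BJ)/def2-SVP in the gas phase, and a barrier is counted from the minimum at the reactant end of the path.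

Watch the two breaking bonds, C7-N6 and N5-C8, and read their lengths and orders beside the energy. 26% into the stretch of the path in which the bonds change, the electronic energy at B3LYP-D3(BJ)/def2-SVP in the gas phase stands at 7.8 kcal/mol above the minimum at the reactant end of the path; C7-N6 is 1.84 Å long (bond order 0.58), N5-C8 is 1.79 Å long (0.60).

Where does the transition state lie? The transition state comes at 27% of the stretch of the path in which the bonds change.

How high is the climb? It comes out as a barrier of 7.8 kcal/mol in electronic energy above the minimum at the reactant end of the path at B3LYP-D3(BJ)/def2-SVP in the gas phase. Beside it stands a barrier of 11.5 kcal/mol in electronic energy above the minimum at the reactant end of the path at ωB97M-V/def2-TZVP//B3LYP-D3(BJ)/def2-SVP in the gas phase.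

How far have the two breaking bonds moved at the transition state? The two breaking bonds have made 39% of their change in bond order at the transition state, on average: by that measure (under 40% early, over 60% late) it is early; where it lies on the way, in per cent of the stretch, is another measure. The path runs in one stage.

Now look again at C7-N6 and N5-C8, on the other side of the transition state. 97% into the stretch of the path in which the bonds change, the electronic energy at B3LYP-D3(BJ)/def2-SVP in the gas phase stands at 20.2 kcal/mol below the minimum at the reactant end of the path; C7-N6 is 2.55 Å long (bond order 0.05), N5-C8 is 2.45 Å long (0.06). The point at 97% of that stretch is not the path's end: its energy stands 11.4 kcal/mol above the minimum at the product end of the path. For the step as drawn, the calculation arrives at a -31.6 kcal/mol reaction energy in electronic energy between the minima at the two ends of the path at B3LYP-D3(BJ)/def2-SVP in the gas phase.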